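`CC[O:3][C@@:9]1(COC(C)C)[N:6]=[N:8]1`

Take the bonds C9-N6 and C9-N8 and find them in the reaction as drawn: `CC[O:3][C@@:9]1(COC(C)C)[N:6]=[N:8]1>>CC[O:3][C:9]COC(C)C.[N:6]#[N:8]`. The step drawn here, read from left to right, is a loss of dinitrogen from a diazirine to a carbene.

What is the molecule on the left, `CC[O:3][C:9]1(COC(C)C)[N:6]=[N:8]1`? It is a three-membered ring of one carbon and two nitrogen atoms, with a double bond between the nitrogens. Which labels do you give them? C9 is the ring carbon, N6 and N8 are the nitrogens, and N6-N8 is that double bond. C9 carries four bonds: one each to N6 and N8, one to O3 of an ethoxy group, and one to a methylene carbon. What hangs on that methylene carbon? An ether oxygen, which in turn carries an isopropyl group.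

Now the right-hand side, where you find two separate molecules. One is `CC[O:3][C:9]COC(C)C`: here C9 has two bonds, to O3 and to the methylene carbon, and it bears no formal charge as drawn. The other is `[N:6]#[N:8]`, dinitrogen, built from N6 and N8, with N6-N8 drawn as a triple bond. What is new? No pair of atoms that stands apart on the left is bonded on the right. What is gone? C9-N6 and C9-N8 break, and the ring opens.

The comparison is of electronic energies in the gas phase; one set of geometries, optimised at B3LYP-D3(BJ)/def2-SVP, serves both levels; a reaction energy is the difference between the separate, relaxed molecules of the two sides. This step's reaction energy reads 3.5 kcal/mol at B3LYP-D3(BJ)/def2-SVP and -3.9 kcal/mol at B3LYP-D3(BJ)/def2-TZVP: the reaction energy shifts by -7.4 kcal/mol; the two levels give the reaction energy opposite signs. Among the 107 steps counted for this class, the median shift is -7.9 kcal/mol and eight of ten fall between -8.5 kcal/mol and -7.2 kcal/mol; this step, one of those counted, lies inside that span. For a further step of this class, take 7.9 kcal/mol off the value at B3LYP-D3(BJ)/def2-SVP, and the result estimates that step's reaction energy at B3LYP-D3(BJ)/def2-TZVP; 0.7 kcal/mol is the margin, that span's farthest reach from its median; such a margin covers the move from one level to the other and says nothing of the error left at the second. This step by the rule: 3.5 kcal/mol less 7.9 kcal/mol comes to -4.4 kcal/mol; at B3LYP-D3(BJ)/def2-TZVP the calculation gives -3.9 kcal/mol; the difference, 0.5 kcal/mol, is inside the margin.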